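`CC[S@:1]([CH2:8][CH:5]=[CH2:6])=[N:9]C(C)=O`

I look at sulfur first. S1 carries an ethyl group, an allyl chain through C8, and a double bond to N9. N9 carries an acetyl group. C5 links C8 to C6, and C6 is the terminal alkene carbon. Here is the step as drawn: `CC[S@:1]([CH2:8][CH:5]=[CH2:6])=[N:9]C(C)=O>>CC[S:1][N:9](C(C)=O)[CH2:6][CH:5]=[CH2:8]`. C6-N9 forms and C8-S1 breaks. C5-C8 rises to a double bond, and C6-C5 and S1-N9 each drop to a single bond. As drawn, from left to right, this step is a [2,3] rearrangement of an allyl sulfilimine to an N-allyl sulfenamide.

How hard should this be? From these structures one would expect the sulfur-carbon bond to the allyl group to be weak and polarizable. The forecaster reasoned that the acetyl group would make the nitrogen a poorer nucleophile and push the barrier up. It argued that the same group would also stabilize the developing amide. The forecaster judged the step to be clearly downhill. It reasoned that a weak sulfur-carbon bond and a semipolar sulfur-nitrogen link would be traded for a strong carbon-nitrogen bond and a genuine amide.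

I need an energy now. What follows is electronic energy at ωB97M-V/def2-TZVP on geometries from B3LYP-D3(BJ)/def2-SVP in the gas phase wherever nothing else is named, with each barrier counted from the reactant at its lowest located minimum. The calculation gives a barrier of 24.7 kcal/mol in electronic energy above the reactant at its lowest located minimum at ωB97M-V/def2-TZVP//B3LYP-D3(BJ)/def2-SVP in the gas phase. The blind forecast of 21.0 kcal/mol for the barrier in electronic energy above the reactant at its lowest located minimum at ωB97M-V/def2-TZVP//B3LYP-D3(BJ)/def2-SVP in the gas phase came out 3.7 kcal/mol too low.

I keep the geometries and change the level. With the saddle point and the minima on both sides kept as optimised at B3LYP-D3(BJ)/def2-SVP, the barrier in electronic energy above the reactant at its lowest located minimum in the gas phase comes to 14.5 kcal/mol at B3LYP-D3(BJ)/def2-SVP, 16.0 kcal/mol at B3LYP/6-31G(d), 20.1 kcal/mol at M06-2X/6-31G(d), 20.7 kcal/mol at ωB97X-D/def2-SVP and 24.7 kcal/mol at ωB97M-V/def2-TZVP. I take the shifts one at a time. To begin, in electronic energy in the gas phase, the change from B3LYP-D3(BJ)/def2-SVP to B3LYP/6-31G(d)//B3LYP-D3(BJ)/def2-SVP raises the barrier, counted from the reactant at its lowest located minimum, by 1.5 kcal/mol. Next, in electronic energy in the gas phase, the change from B3LYP-D3(BJ)/def2-SVP to M06-2X/6-31G(d)//B3LYP-D3(BJ)/def2-SVP raises the barrier, counted from the reactant at its lowest located minimum, by 5.6 kcal/mol. And then, in electronic energy in the gas phase, the change from B3LYP-D3(BJ)/def2-SVP to ωB97X-D/def2-SVP//B3LYP-D3(BJ)/def2-SVP raises the barrier, counted from the reactant at its lowest located minimum, by 6.2 kcal/mol.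

Solvent comes last, with four continuum media to go through. To start, going from the gas phase to a conductor-like polarizable continuum model of acetonitrile at B3LYP-D3(BJ)/def2-SVP, in electronic energy, raises the barrier, counted from the reactant at its lowest located minimum, by 2.2 kcal/mol. Beside it, going from the gas phase to the SMD (solvation model based on density) continuum model of acetonitrile at B3LYP-D3(BJ)/def2-SVP, in electronic energy, raises the barrier, counted from the reactant at its lowest located minimum, by 1.5 kcal/mol. Then, going from the gas phase to a conductor-like polarizable continuum model of toluene at B3LYP-D3(BJ)/def2-SVP, in electronic energy, raises the barrier, counted from the reactant at its lowest located minimum, by 1.2 kcal/mol. And finally, going from the gas phase to the SMD (solvation model based on density) continuum model of toluene at B3LYP-D3(BJ)/def2-SVP, in electronic energy, moves the barrier, counted from the reactant at its lowest located minimum, by 0.1 kcal/mol, which counts as about the same.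

Now I ask where the step leads. The computed path shows a -17.7 kcal/mol reaction energy in electronic energy between the minima at the two ends of the path at ωB97M-V/def2-TZVP//B3LYP-D3(BJ)/def2-SVP in the gas phase. It also shows a -24.4 kcal/mol reaction energy in electronic energy between the minima at the two ends of the path at B3LYP-D3(BJ)/def2-SVP in the gas phase. The computed step has a -20.9 kcal/mol reaction energy in electronic energy between the separate, relaxed molecules of the two sides at ωB97M-V/def2-TZVP//B3LYP-D3(BJ)/def2-SVP in the gas phase. The blind forecast of -26.0 kcal/mol for the reaction energy in electronic energy between the separate, relaxed molecules of the two sides at ωB97M-V/def2-TZVP//B3LYP-D3(BJ)/def2-SVP in the gas phase came out 5.1 kcal/mol too low.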